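`c1ccc([CH:9]=[N+:3]=[N-:1])cc1.FC(F)(F)[C:8]#[CH:2]>>FC(F)(F)[C:8]1=[CH:2][N:1]=[N:3][C@@H:9]1c1ccccc1`

`CN(C)C(=O)[CH:9]=[N+:3]=[N-:1].FC(F)(F)[C:8]#[CH:2]>>CN(C)C(=O)[C@H:9]1[N:3]=[N:1][CH:2]=[C:8]1C(F)(F)F`

As drawn, from left to right, either reaction is a 1,3-dipolar cycloaddition of a diazo compound to an alkyne.

The alkyne is the same in both members: C2 carries one hydrogen, C8 carries the trifluoromethyl group, and C8-C2 is drawn as a triple bond. The diazo unit is also shared. Its atoms C9, N3 and N1 form a chain joined by double bonds, with a formal positive charge on N3 and a formal negative charge on N1, and C9 bears one hydrogen. The end atoms of this chain bond to the alkyne: C9-C8 forms and N1-C2 forms. These two new bonds close C9, N3, N1, C2 and C8 into a ring. No bond is drawn as breaking. C9-N3 drops to a single bond, and C8-C2 drops to a double bond.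

The one change is the remaining substituent on C9. The phenyl member has a phenyl ring there, attached through a ring carbon. The dimethylcarbamoyl member has a carbonyl carbon there, doubly bonded to oxygen and singly bonded to a nitrogen that bears two methyl groups. The varied group thus sits directly on an atom that gains a bond. Each product is a neutral five-membered ring of three carbons and two adjacent nitrogens, N1 and N3, which are doubly bonded to each other. In this ring, C9 carries one hydrogen and the varied group.

Both members' barriers are counted from the separated molecules; the geometries come from B3LYP-D3(BJ)/def2-SVP for both levels; the barriers are told in electronic energy, in the gas phase; no lower barrier is named where the two lie within 1.0 kcal/mol.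

At B3LYP-D3(BJ)/def2-SVP, the phenyl member has a barrier of 6.4 kcal/mol and the dimethylcarbamoyl member one of 8.3 kcal/mol; the gap is 1.9 kcal/mol, and the lower barrier is the phenyl member's.

The phenyl member comes to a barrier of 10.2 kcal/mol at ωB97M-V/def2-TZVP, the dimethylcarbamoyl member to one of 13.7 kcal/mol; the gap is 3.5 kcal/mol, and the lower barrier is the phenyl member's.

From B3LYP-D3(BJ)/def2-SVP to ωB97M-V/def2-TZVP the phenyl member's barrier moves by +3.8 kcal/mol and the dimethylcarbamoyl member's by +5.4 kcal/mol: the gap (the dimethylcarbamoyl member's barrier less the phenyl member's) goes from +1.9 kcal/mol to +3.5 kcal/mol and so moves by 1.6 kcal/mol.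

Among 327 counted pairs that 313 reactions of the class form, barriers move by 3.5 kcal/mol in the median, gaps by 0.4 kcal/mol, each taken without its sign; in eight of ten pairs the gap moves by 1.1 kcal/mol at most; 226 of the pairs have a gap that is called at B3LYP-D3(BJ)/def2-SVP: at ωB97M-V/def2-TZVP the order is kept in 209 of these, turned round in 4 and too close to call in 13; the count holds this pair too.

With a further pair of the class in view, the gap at B3LYP-D3(BJ)/def2-SVP carries over to ωB97M-V/def2-TZVP as it is, within 1.1 kcal/mol in eight cases of ten; against a gap's 0.4 kcal/mol, a barrier's own median move is 3.5 kcal/mol: twice as much or more; none of these numbers says how accurate either level is.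

This pair's own move of the gap, 1.6 kcal/mol, lies beyond the 1.1 kcal/mol of eight in ten; the phenyl member has the lower barrier at B3LYP-D3(BJ)/def2-SVP and at ωB97M-V/def2-TZVP alike: the order holds.

How often such an estimate holds was counted on some computed cases of the class; for further cases it may hold less often.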